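Take the step as drawn, `C[C@:2]12[C@@H](C(F)(F)F)[C@H]([N+](=O)[O-])[C@H:5]([N:9]=[N:8]1)[N:4]=[N:6]2>>C[C:2]1=[N:8][N:9]=[CH:5][C@@H]([N+](=O)[O-])[C@@H]1C(F)(F)F.[N:4]#[N:6]`, and begin with what sits where. C2 carries a methyl group and C5 carries a hydrogen. The ring carbon bonded to C2 bears a trifluoromethyl group, and the ring carbon bonded to C5 bears a nitro group. Three bridges of two atoms each join C2 and C5: N8 and N9, N6 and N4, and the two substituted carbons.

What has to change? C2-N6 and N4-C5 are single bonds on the left, and both break. N6-N4 is a double bond on the left and a triple bond in the free dinitrogen on the right. C2-N8 rises to a double bond, C5-N9 rises to a double bond, and N9-N8 drops to a single bond. The six-membered ring on the right holds C2, N8, N9, C5 and the two substituted carbons.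

The step drawn here, read from left to right, is a retro-Diels-Alder loss of dinitrogen from the bicyclic adduct of an azine and an alkene.

A careful reader now has three things to ask, and the drawing leaves all of them open. How high is the saddle point? What separates the two sides in energy? And how far do those two answers depend on the level of theory?

The saddle point and the minima on both sides were optimised at B3LYP-D3(BJ)/def2-SVP, and every other level here is a single point on those geometries. The level is B3LYP-D3(BJ)/def2-SVP in the gas phase and the energies are given in electronic energy, unless something else is named; a barrier is counted from the reactant at its lowest located minimum.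

What is the height of the saddle point? The calculation arrives at a barrier of 8.6 kcal/mol in electronic energy above the reactant at its lowest located minimum at B3LYP-D3(BJ)/def2-SVP in the gas phase. And the two sides? Between them lies a reaction energy of -35.0 kcal/mol in electronic energy between the separate, relaxed molecules of the two sides at B3LYP-D3(BJ)/def2-SVP in the gas phase.

Does either value depend on the level? To find out, keep the structures and the basis set, and change the functional. This single point yields a barrier of 11.9 kcal/mol in electronic energy above the reactant at its lowest located minimum at PBE0-D3(BJ)/def2-SVP//B3LYP-D3(BJ)/def2-SVP in the gas phase. How large is the shift? Set against B3LYP-D3(BJ)/def2-SVP, PBE0-D3(BJ)/def2-SVP//B3LYP-D3(BJ)/def2-SVP raises the barrier, counted from the reactant at its lowest located minimum, by 3.3 kcal/mol, both in electronic energy in the gas phase. What happens to the two sides? Their difference comes to a reaction energy of -27.0 kcal/mol in electronic energy between the separate, relaxed molecules of the two sides at PBE0-D3(BJ)/def2-SVP//B3LYP-D3(BJ)/def2-SVP in the gas phase.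

Now ask the same questions of a third functional on that basis set. The saddle point comes out with a barrier of 12.8 kcal/mol in electronic energy above the reactant at its lowest located minimum at ωB97X-D/def2-SVP//B3LYP-D3(BJ)/def2-SVP in the gas phase. Set against B3LYP-D3(BJ)/def2-SVP, ωB97X-D/def2-SVP//B3LYP-D3(BJ)/def2-SVP raises the barrier, counted from the reactant at its lowest located minimum, by 4.3 kcal/mol, both in electronic energy in the gas phase. For the two sides, the calculation has a reaction energy of -33.7 kcal/mol in electronic energy between the separate, relaxed molecules of the two sides at ωB97X-D/def2-SVP//B3LYP-D3(BJ)/def2-SVP in the gas phase.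

What part does the basis set play? Hold that functional and change the basis set alone. The energies now show a barrier of 11.9 kcal/mol in electronic energy above the reactant at its lowest located minimum at ωB97X-D/6-311+G(d,p)//B3LYP-D3(BJ)/def2-SVP in the gas phase. Set against B3LYP-D3(BJ)/def2-SVP, ωB97X-D/6-311+G(d,p)//B3LYP-D3(BJ)/def2-SVP raises the barrier, counted from the reactant at its lowest located minimum, by 3.3 kcal/mol, both in electronic energy in the gas phase. The two sides stand at a reaction energy of -36.5 kcal/mol in electronic energy between the separate, relaxed molecules of the two sides at ωB97X-D/6-311+G(d,p)//B3LYP-D3(BJ)/def2-SVP in the gas phase.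

One test remains: a fourth functional on this second basis set. Here the saddle point has a barrier of 10.5 kcal/mol in electronic energy above the reactant at its lowest located minimum at M06-2X/6-311+G(d,p)//B3LYP-D3(BJ)/def2-SVP in the gas phase. Set against B3LYP-D3(BJ)/def2-SVP, M06-2X/6-311+G(d,p)//B3LYP-D3(BJ)/def2-SVP raises the barrier, counted from the reactant at its lowest located minimum, by 1.9 kcal/mol, both in electronic energy in the gas phase. For the two sides, this single point yields a reaction energy of -37.6 kcal/mol in electronic energy between the separate, relaxed molecules of the two sides at M06-2X/6-311+G(d,p)//B3LYP-D3(BJ)/def2-SVP in the gas phase.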